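`C[Si](C)(C)[C@H:8]1[C:4](=O)[CH:1]=[C:3]1C1CC1>>C[Si](C)(C)/[CH:8]=[C:3](/C1CC1)[CH:1]=[C:4]=O`

`COC[C:3]1=[CH:1][C:4](=O)[C@H:8]1[Si](C)(C)C>>COC/[C:3]([CH:1]=[C:4]=O)=[CH:8]/[Si](C)(C)C`

One class holds both reactions shown: taken from left to right as drawn, either one is an electrocyclic ring opening of a cyclobutenone to a vinylketene.

The single change between the two structures is the group on C3: a cyclopropyl ring in the cyclopropyl member, a methoxymethyl group in the methoxymethyl member. On the left-hand side of each reaction stands a four-membered ring of C1, C3, C8 and C4. C4 is the ketone carbon, C1 carries one hydrogen, and C8 carries one hydrogen and the trimethylsilyl group. On the right-hand side the ring is open: a chain runs from C8, still bearing silicon, through C3 and C1 to C4, which ends the ketene unit with its oxygen. Between the two sides C4-C8 breaks, C1-C3 drops to a single bond, C3-C8 rises to a double bond, and C4-C1 rises to a double bond. The changed group stands directly on C3 on both sides, one of the atoms whose bonds change. C3 is bonded to C1 and C8 on both sides, and C4 sits two bonds from it. In the cyclopropyl member the carbon on C3 belongs to a three-membered ring; in the methoxymethyl member it is a methylene carbon, with the oxygen bonded to it.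

The reaction energies compared are electronic ones, from the single level B3LYP-D3(BJ)/def2-SVP; right-hand side less left-hand side, taken between the reactant and the product, each at its lowest located minimum: that is either member's reaction energy; in the solvent model no structure is relaxed again: reactants and products stand as optimised in the gas phase; two reaction energies within 1.0 kcal/mol of each other are too close to call; otherwise the more negative one is named as the lower.

In the gas phase the reaction energy of the cyclopropyl member is 1.1 kcal/mol and that of the methoxymethyl member -3.9 kcal/mol; the two differ by 5.0 kcal/mol, with the methoxymethyl member the lower.

The reaction energies in a conductor-like polarizable continuum model of toluene are 2.5 kcal/mol (the cyclopropyl member) and -3.0 kcal/mol (the methoxymethyl member): the methoxymethyl member is lower in reaction energy by 5.5 kcal/mol.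

Subtracting the cyclopropyl member's reaction energy from the methoxymethyl member's gives the energy of a formal exchange: the methoxymethyl member's reaction forwards, the cyclopropyl member's backwards.

Putting the conductor-like model of toluene in place of the gas phase shifts the cyclopropyl member's reaction energy by +1.4 kcal/mol and the methoxymethyl member's by +0.9 kcal/mol; that takes the difference from -5.0 kcal/mol to -5.5 kcal/mol: a change of 0.5 kcal/mol.

Within the class (275 counted pairs from 256 reactions), one reaction energy shifts by 1.0 kcal/mol and a pair's difference by 0.3 kcal/mol (median sizes); in eight pairs out of ten the difference changes by 0.5 kcal/mol at most; ranking is possible in the gas phase for 198 pairs: in the conductor-like model of toluene the ranking comes out the same in 188, opposite in none, too close to call in 10; this pair was itself counted.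

For a pair of the class that was not counted, take the difference as it stands in the gas phase and use that value in the conductor-like model of toluene: eight pairs out of ten stay within 0.5 kcal/mol; in 188 of the 198 ranked pairs the lower member stays the same; single reaction energies are shifted at least twice as much, 1.0 kcal/mol against 0.3 kcal/mol in the median; the 0.5 kcal/mol reflects how the differences scatter, not how accurate the continuum model is.

Carried over unchanged, this pair's difference would be off by 0.5 kcal/mol, within the 0.5 kcal/mol allowed; in the gas phase as in the conductor-like model of toluene, the lower reaction energy belongs to the methoxymethyl member.

How often such an estimate holds was counted on some computed cases of the class; for further cases it may hold less often.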